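Trust the drawing first, and nothing else. Here it is: `Fc1cc(F)cc(/[CH:5]=[CH:8]/[CH2:1][S:9][C:6]#[N:2])c1>>Fc1cc(F)cc([C@@H:5]([N:2]=[C:6]=[S:9])[CH:8]=[CH2:1])c1`. On the left, C1 is a methylene carbon bonded to S9, and S9 carries the cyano group, C6 triple-bonded to N2. C5 bears a hydrogen and a phenyl ring with two fluorine atoms, and a double bond joins it to C8. On the right, N2 sits on C5, C6 stands between N2 and S9, and C1 is the methylene end of a vinyl group. So N2-C5 forms and S9-C1 breaks, while C1-C8 and C6-S9 rise to double bonds, N2-C6 drops to a double bond and C8-C5 drops to a single bond.

As drawn, from left to right, this step is a [3,3]-sigmatropic rearrangement of an allylic cyanate or thiocyanate to an isocyanate or isothiocyanate.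

The forecaster reasoned that a cyclic transition state over six atoms should leave no intermediate, and it expected a path in one stage. The forecaster thought S9-C1 a long, weak bond, and it expected S9-C1 to stretch cheaply and change before N2-C5. The forecaster reasoned that the change to the isothiocyanate was exothermic, so the transition state should lie early, closer to the reactant. The forecaster also judged the soft sulfur and nitrogen ends easy to reorganize, and it expected that to keep the barrier down.

All of this needs testing, and a test needs a yardstick: energies are given in electronic energy at B3LYP-D3(BJ)/def2-SVP in the gas phase and a barrier is counted from the minimum at the reactant end of the path, unless something else is named. For the bonds, the charges are IAO charges and the bond orders are of Wiberg's kind, in the IAO basis.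

How long are N2-C5 and S9-C1 on the climb? 49% into the stretch of the path in which the bonds change, the electronic energy at B3LYP-D3(BJ)/def2-SVP in the gas phase stands at 18.4 kcal/mol above the minimum at the reactant end of the path; N2-C5 is 2.17 Å long (bond order 0.27), S9-C1 is 2.75 Å long (0.25).

Where does the transition state lie? The transition state is reached at 53% of the stretch of the path in which the bonds change. The blind forecast that the transition state would be early does not hold: early or late is judged here by the bond orders: on average the two forming and breaking bonds have come 55% of their way at the transition state (early under 40%, late over 60%), which makes it central; the place on the way, in per cent of the stretch, is a second measure.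

Do S9-C1 and N2-C5 change together or one after the other? The blind forecast that S9-C1 would change before N2-C5 along the path holds: along the path S9-C1 changes before N2-C5. Take each bond on its own terms: S9-C1 reaches half of its change at 31% of the stretch of the path in which the bonds change, and N2-C5 reaches half of its change at 62% of that stretch.

How many stages does the path have? The blind forecast that the path would run in one stage holds: the path runs in one stage.

How high is the top? The calculation gives a barrier that comes to 27.1 kcal/mol above the minimum at the reactant end of the path, in electronic energy at ωB97M-V/def2-TZVP//B3LYP-D3(BJ)/def2-SVP in the gas phase. Beside it stands a barrier that comes to 18.5 kcal/mol above the minimum at the reactant end of the path, in electronic energy at B3LYP-D3(BJ)/def2-SVP in the gas phase. The blind forecast of 25.0 kcal/mol for the barrier in electronic energy above the minimum at the reactant end of the path at B3LYP-D3(BJ)/def2-SVP in the gas phase proved 6.5 kcal/mol too high.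

What remains of S9-C1 at the far end of the stretch, and how long is N2-C5 there? 99% into the stretch of the path in which the bonds change, the electronic energy at B3LYP-D3(BJ)/def2-SVP in the gas phase stands at 3.3 kcal/mol above the minimum at the reactant end of the path; N2-C5 is 1.50 Å long (bond order 0.89), S9-C1 is 3.33 Å long (0.02).

The path goes on beyond the point at 99% of that stretch: the energy there is still 9.4 kcal/mol above the minimum at the product end of the path. The balance is a -6.1 kcal/mol reaction energy between the minima at the two ends of the path, in electronic energy at B3LYP-D3(BJ)/def2-SVP in the gas phase. On the same geometries the more reliable ωB97M-V/def2-TZVP gives this step a reaction energy of -0.3 kcal/mol.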